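Trust nothing that is not drawn. The step as drawn is `c1ccc([N+:9](=[CH2:8])[O-:2])cc1.C/[CH:7]=[CH:1]\[N+](=O)[O-]>>C[C@H:7]1[CH2:8][N:9](c2ccccc2)[O:2][C@H:1]1[N+](=O)[O-]`. Start at N9: it carries a phenyl ring and a formal positive charge, and it has two neighbours that react, the methylene end C8 through a double bond and O2, with its formal negative charge, through a single bond. In the other partner a double bond joins C7 and C1; C7 bears a methyl group and a hydrogen, and C1 bears the nitro group and a hydrogen.

Now compare the right-hand side atom by atom. C8 is bonded to C7 there, and O2 to C1. The step drawn here, read from left to right, is a 1,3-dipolar cycloaddition of a nitrone to an alkene. The product as drawn has a five-membered ring, with the phenyl ring on its nitrogen, the methyl group on one carbon and the nitro group on the carbon next to the ring oxygen. Two bonds form, C8-C7 and O2-C1. C8-N9 drops to a single bond, and C7-C1 drops to a single bond.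

Distances and energies have to come from the calculation, and its terms come next. Here the level is B3LYP-D3(BJ)/def2-SVP in the gas phase, energies are told in electronic energy and a barrier is measured from the complex of the two partners, save where something else is named. By bond order is meant the Wiberg bond order in the IAO basis, by charge the IAO charge.

Begin with the two pairs of atoms that have to bond, C8 with C7 and O2 with C1. How far apart do they stand at the near end of the stretch? 1% of the way along the stretch of the path in which the bonds change, the electronic energy at B3LYP-D3(BJ)/def2-SVP in the gas phase lies 3.1 kcal/mol above the complex of the two partners; C8-C7 measures 2.67 Å (bond order 0.07), O2-C1 measures 2.56 Å (0.06).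

A sceptic asks next for the saddle point itself. Where on the path does it lie? 38% of the stretch of the path in which the bonds change lies before the transition state. How high is that saddle point? The climb comes out as a barrier of 8.9 kcal/mol in electronic energy above the complex of the two partners at B3LYP-D3(BJ)/def2-SVP in the gas phase. Right beside it stands a barrier of 13.0 kcal/mol in electronic energy above the complex of the two partners at ωB97M-V/def2-TZVP//B3LYP-D3(BJ)/def2-SVP in the gas phase.

How far have the two forming bonds come at that saddle point? Early or late is judged here by the bond orders: on average the two forming bonds have come 34% of their way at the transition state (early under 40%, late over 60%), which makes it early; the place on the way, in per cent of the stretch, is a second measure. Is the progress shared equally between C8-C7 and O2-C1? C8-C7 is further along than O2-C1 at the transition state. And along the path, do these two bonds change together, or one after the other? Along the path O2-C1 lags behind C8-C7. At what point does each bond reach the middle of its change? C8-C7 reaches half of its change at 41% of the stretch of the path in which the bonds change, and O2-C1 reaches half of its change at 66% of that stretch. The path runs in one stage.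

Check C8-C7 and O2-C1 once more: what do they measure a stretch beyond the saddle point? 49% of the way along the stretch of the path in which the bonds change, the electronic energy at B3LYP-D3(BJ)/def2-SVP in the gas phase lies 6.8 kcal/mol above the complex of the two partners; C8-C7 measures 1.89 Å (bond order 0.64), O2-C1 measures 2.21 Å (0.35). The path goes on beyond the point at 49% of that stretch: the energy there is still 36.9 kcal/mol above the minimum at the product end of the path. The calculation gives a reaction energy of -30.1 kcal/mol in electronic energy between the minima at the two ends of the path at B3LYP-D3(BJ)/def2-SVP in the gas phase.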